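`n1ccc(C)c(c1)-c1cc2c(cn[c:2]([cH:1]2)[NH:5][C:6](=[O:3])[CH:4]=C2CC(C#N)C2)c(n1)N`

A: At C6 sit O3 and the alkene carbon C4, whose partner belongs to a cyclobutane ring with a nitrile; at N5 sit H5 and C2 of a naphthyridine ring, with a ring nitrogen beside C2.

B: The full structure is `n1ccc(C)c(c1)-c1cc2c(cn[c:2]([cH:1]2)[NH:5][C:6](=[O:3])[CH:4]=C2CC(C#N)C2)c(n1)N`, and the moving part is C6-N5.

A: The step is a rotation around the carbon-nitrogen bond of an N-aryl amide.

B: What produced the numbers?

A: OrbMol v2 (a neural network potential) gave both geometries and energies.

B: The forecaster had the drawing, the type of step and a note on the start, and no number. It took the start as the ordinary secondary amide arrangement, with C2 syn to O3, H5 pointing away from O3, and the ring nitrogen beside C2 held away from O3. It judged the end form clearly uphill, reasoning that the ring pushed toward the hydrogen on C4, the contact between the hydrogen on C1 and O3 was lost, and the dipoles aligned poorly. It placed the barrier below that of a simple alkyl amide, reasoning that the electron-poor ring competed for the N5 lone pair and the alkene on C6 donated into the carbonyl. At the saddle it pictured a partly pyramidal N5 and C6-N5 stretched toward a single bond, held short of one by residual conjugation with the ring; that reason is mistaken, since such conjugation gives double-bond character to C2-N5, not C6-N5.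

A: Which atoms change sides?

B: C2 and H5 trade places: C2 is on the side of O3 in the first minimum, H5 in the second minimum. At the transition state C2 and H5 straddle the carbonyl plane and lean toward O3.

A: And the torsions?

B: In the first minimum the torsion angle O3-C6-N5-H5 is about 180°, at the saddle point 71°, in the second minimum about 15°. At the transition state the torsion angle O3-C6-N5-C2 comes to -65°; it is about 0° in the first minimum and about -165° in the second minimum.

A: And the axis?

B: C6-N5 is 1.37 Å in the first minimum, 1.45 Å in the transition structure and 1.38 Å in the second minimum. On the axis at the saddle point the forecaster gave 1.44 Å, which is 0.01 Å too short.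

A: What happens at nitrogen?

B: In the first minimum the sum of the three bond angles at N5 is 360°, at the transition state about 345°, in the second minimum 360°. The departure from flat about C2-N5 moves from about 0° in the first minimum to about 25° in the transition state and to about 25° in the second minimum.

A: And the neighbouring bonds?

B: C6-O3 passes from 1.22 Å through 1.21 Å in the transition state to 1.22 Å. In the first minimum C6-C4 is 1.48 Å, at the transition state 1.47 Å, in the second minimum 1.48 Å.

A: What about the energies?

B: The scale is gas-phase electronic energy, from the starting form, save where noted. The step takes a climb of 16.0 kcal/mol in electronic energy to the saddle point. The barrier rests on one initial conformer. The guess of 16.0 kcal/mol for the barrier in electronic energy met the computed value. The end lies 5.2 kcal/mol above the start in electronic energy. On the end minus the start in electronic energy the forecaster gave 5.0 kcal/mol, which is 0.2 kcal/mol too low. The second minimum faces a return barrier of 10.8 kcal/mol in electronic energy. Thermal corrections give a free energy barrier of 15.4 kcal/mol at 298 K and one atmosphere (low modes after Grimme). The free energy of the step at 298 K comes to 4.8 kcal/mol.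

A: What stands behind those energies?

B: OrbMol v2 imitates ωB97M-V in def2-TZVPD.

A: What stayed outside the search?

B: Only one of the two paths over the top was calculated.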